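A: How high is the barrier here?

B: Start with the drawing: `c1c(/C=[CH:4]/[CH2:7][C:5]([NH:6][c:8]2c(O)ccc([cH:1]2)-c2ccccc2)=[O:3])cccc1`. N6 carries H6, C5 and the ring carbon C8, and a hydroxyl sits on the ring carbon beside C8, with a phenyl group across the ring from that hydroxyl. C5 holds O3 and the methylene C7, and C7 leads through C4 to an alkene capped by a phenyl group. The motion is a turn about the bond from carbon to nitrogen in an N-aryl amide.

A: What supplies the numbers?

B: The source of both geometries and energies is OrbMol v2, which is a neural network potential.

A: Tell me the forecast first; it saw the kind of step, the drawing and a short note on the start, and no number.

B: The forecaster reasoned that turning C5-N6 broke the overlap between the nitrogen lone pair and the carbonyl. It judged that the aryl group on N6 already drew on that lone pair, which weakened amide resonance and trimmed the barrier. It then saw that, with C8 on the side of O3, the ortho hydroxyl could reach O3 in a hydrogen-bonded ring, which steadied the start and pushed the barrier back up. For the end, it placed H6 beside O3, which pressed the aryl ring against C7 and its chain, forced a twist and lost the hydrogen bond. At the saddle it pictured N6 pyramidal and C5-N6 as almost a single bond.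

A: What did the calculation find for the energies?

B: Values are gas-phase electronic energy, counted from the starting minimum. The calculation gives a barrier of 16.2 kcal/mol. The barrier belongs to a single initial conformer. On the barrier the forecaster said 19.0 kcal/mol, which is 2.8 kcal/mol too high. The end lies 4.6 kcal/mol above the start, which leaves a barrier of 11.6 kcal/mol for the way back. For end minus start the forecast stood at 7.0 kcal/mol, 2.4 kcal/mol too high.

A: And the bond itself?

B: Before the turn C5-N6 is 1.36 Å, at the saddle point 1.45 Å, after the turn 1.38 Å. On the axis at the saddle point the forecaster gave 1.44 Å, which is 0.01 Å too short. Before the turn C5-O3 is 1.22 Å, at the saddle point 1.20 Å, after the turn 1.21 Å. At the transition state the total of the bond angles around N6 comes to about 340°; it is 360° before the turn and 358° after the turn.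

A: Which atoms face the carbonyl oxygen along the way?

B: The side of O3 is held by C8 before the turn and by H6 after the turn. The dihedral angle O3-C5-N6-H6 reads 66° in the transition state, against about 175° before the turn and about 10° after the turn. Before the turn the torsion angle O3-C5-N6-C8 is about 0°, at the transition state -63°, after the turn about 175°. At the saddle point C8 and H6 straddle the carbonyl plane and lean toward O3.

A: What else moves?

B: The group joined through C5-C7 turns as well. The torsion O3-C5-C7-C4 reads -2° in the transition structure, against about -60° before the turn and about 75° after the turn. N6-C8 turns as well on the way. The departure from flat about N6-C8 reads about 30° in the transition structure, against about 10° before the turn and about 60° after the turn.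

A: What level do these values stand for?

B: OrbMol v2 aims to copy ωB97M-V with def2-TZVPD.

A: Is there another route for the turn?

B: Just one of the two paths over the top was computed.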